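Here is the step, and you begin with the groups that sit on its reacting atoms: `CN[C:9]1([OH:7])C[CH2:1]1.[NH:6]=[CH2:4]>>CN[C:9](C[CH2:1][CH2:4][NH2:6])=[O:7]`. By its class are meant the steps of two public data sets, computed anew, that share its pattern of bonds formed, broken and changed in order between the same elements.

What do you find at C9? It is a member of a three-membered carbon ring, and beyond its two ring bonds it carries a methylamino group and a hydroxyl group, whose oxygen is O7 and whose hydrogen is H7. C1 is the ring methylene bonded to C9. The third ring member is a further methylene, unlabelled, bonded to both C1 and C9. What about the partner? It is methanimine, the plain imine: C4 carries two hydrogens, N6 carries one hydrogen, and a double bond joins the two atoms, with no other group on either.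

Which bonds have to change? Two bonds form and two break. On the carbon side, the ring bond C1-C9 breaks and C4-C1 forms, which hands the methylene C1 from C9 to the imine carbon. On the hydrogen side, O7-H7 breaks and N6-H7 forms, which takes H7 from oxygen to nitrogen. C9-O7 rises to a double bond, and C4-N6 drops to a single bond. How do these atoms connect at the saddle point? C1, C4, N6, H7, O7 and C9 form a ring of six atoms there.

And what is new in the product, `CN[C:9](=[O:7])C[CH2:1][CH2:4][NH2:6]`? The three-membered ring is gone: C9 is now an amide carbonyl carbon, C1 bears C4, and C4 bears an amino group whose nitrogen, N6, has gained H7.

Barriers from the separated molecules, in electronic energy, in the gas phase, on geometries optimised at B3LYP-D3(BJ)/def2-SVP. 20.3 kcal/mol at B3LYP/def2-SVP, 14.2 kcal/mol at B3LYP-D3(BJ)/def2-SVP: this step's barrier moves by -6.1 kcal/mol between the two. Eight of ten of the 130 steps of its class computed alike show a move between -8.1 kcal/mol and -5.5 kcal/mol, with a median of -6.7 kcal/mol: this step lies inside that span. What to allow for on a next step of this class computed alike: 1.4 kcal/mol around the barrier at B3LYP/def2-SVP with the class's median added, as in eight of ten or more of these steps. For this step the sum is 13.6 kcal/mol and the barrier at B3LYP-D3(BJ)/def2-SVP 14.2 kcal/mol: 0.6 kcal/mol apart, within the allowance; with nothing added the two barriers lie 6.1 kcal/mol apart; this step is itself among the 130 steps counted.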